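`CCOC(=O)[C@H:3]1[CH:8]=[N:6][CH2:4]1>>CCOC(=O)/[CH:3]=[CH:8]\[N:6]=[CH2:4]`

`c1ccc(C[C@@H:3]2[CH:8]=[N:6][CH2:4]2)cc1>>c1ccc(C/[CH:3]=[CH:8]\[N:6]=[CH2:4])cc1`

Each of the two reactions drawn here, read from left to right, is a four-electron ring opening of a 1-azetine.

The ethoxycarbonyl member and the benzyl member share one ring and one set of bond changes. Each reactant is an azetine: a four-membered ring of three carbons and one nitrogen, with one carbon-nitrogen double bond. Going round the ring, C3 is bonded to C8, C8 to N6 by the double bond, N6 to C4, and C4 back to C3. C4 is a methylene carbon, C8 carries one hydrogen, and C3 carries one hydrogen and the substituent. In both reactions C3-C4 breaks, no bond forms between atoms that were unbonded, and the ring opens. In the same step C3-C8 rises to a double bond, C8-N6 drops to a single bond, and N6-C4 rises to a double bond. The one group that differs sits directly on C3, an atom that loses a bond. The ethoxycarbonyl member has there an ester group, attached through its carbonyl carbon, with an ethyl group on the ester oxygen. The benzyl member has there a methylene carbon bearing a phenyl ring. Each product is an open-chain azadiene, with the methylene carbon C4 at one end, the substituted C3 at the other, and the substituent and N6 drawn cis across C3-C8.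

At 1.0 kcal/mol or less a gap counts as too close to call; the numbers compared are electronic energies at B3LYP-D3(BJ)/def2-SVP; the energies in both media rest on the geometries optimised in the gas phase; the two barriers have one kind of zero: the reactant at its lowest located minimum. In the gas phase the barrier is 31.6 kcal/mol for the ethoxycarbonyl member and 38.4 kcal/mol for the benzyl member; between the two lies a gap of 6.8 kcal/mol, the ethoxycarbonyl member being the lower. The barriers in a conductor-like polarizable continuum model of toluene are 31.3 kcal/mol for the ethoxycarbonyl member and 38.7 kcal/mol for the benzyl member; the gap is 7.4 kcal/mol, and the lower barrier is the ethoxycarbonyl member's. Set against the gas phase, the conductor-like model of toluene moves the ethoxycarbonyl member's barrier by -0.3 kcal/mol and the benzyl member's by +0.3 kcal/mol; taken as the benzyl member's barrier less the ethoxycarbonyl member's, the gap is +6.8 kcal/mol in the gas phase and +7.4 kcal/mol in the conductor-like model of toluene, a move of 0.6 kcal/mol. Across 399 counted pairs of 336 reactions in this class, the sizes of the moves have these medians: 0.2 kcal/mol for a barrier, 0.2 kcal/mol for a gap; for eight of ten gaps the move is 0.5 kcal/mol or less; 266 of the pairs have a gap that is called in the gas phase: in the conductor-like model of toluene the order is kept in 256 of these, turned round in none and too close to call in 10; the count holds this pair too. As for a further pair of this class, the gap in the conductor-like model of toluene is estimated as the gap in the gas phase, plus or minus 0.5 kcal/mol in eight cases of ten; the barriers themselves move no further in this class: 0.2 kcal/mol in the median against 0.2 kcal/mol; these numbers are on the change of medium alone, not on how true the continuum model is. For this pair the gap's move is 0.6 kcal/mol: beyond the 0.5 kcal/mol of eight in ten; the pair's order holds: the ethoxycarbonyl member has the lower barrier in the gas phase and in the conductor-like model of toluene.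

How often such an estimate holds was counted on some computed cases of the class; for further cases it may hold less often.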